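Two bonds have to be made in `FC(F)(F)/[CH:9]=[CH:4]/[CH:2]=[CH2:5].CC(=O)OC[CH:7]=[O:6]>>CC(=O)OC[C@@H:7]1[CH2:5][CH:2]=[CH:4][C@H:9](C(F)(F)F)[O:6]1`: C5-C7 joins the methylene end of the diene to the aldehyde carbon, and C9-O6 joins the aldehyde oxygen to the carbon that bears the trifluoromethyl group. No bond has to break outright. C7-O6 drops to a single bond, C5-C2 and C4-C9 drop to single bonds, and C2-C4 rises to a double bond.

As drawn, from left to right, this step is a hetero-Diels-Alder reaction of a diene with a heterodienophile.

The product carries a ring of six atoms, O6, C7, C5, C2, C4 and C9, with the acetoxymethyl group on C7 and the trifluoromethyl group on C9.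

What kind of saddle point lies between the two sides? It was optimised at B3LYP-D3(BJ)/def2-SVP in gas phase, and the minima on both sides were optimised in the same way. At the saddle point the reacting atoms form a ring of six atoms, and the transition state is endo, with acetoxymethyl as the reference group. Each other level is a single point on these geometries.

How high is the barrier to this saddle point, and how far does the number differ from level to level? What follows is electronic energy at B3LYP-D3(BJ)/def2-SVP in the gas phase, with each barrier counted from the separated molecules, wherever nothing else is named.

Take the shifts before the barriers, beginning with the level that changes the basis set: with B3LYP-D3(BJ)/def2-SVP as the reference, B3LYP-D3(BJ)/6-31G(d)//B3LYP-D3(BJ)/def2-SVP moves the barrier, counted from the separated molecules, by no more than 0.9 kcal/mol, in electronic energy in the gas phase: the two values count as about the same. The remaining single point changes the functional and the basis set: with B3LYP-D3(BJ)/def2-SVP as the reference, M06-2X/6-311+G(d,p)//B3LYP-D3(BJ)/def2-SVP gives a barrier, counted from the separated molecules, that is 4.9 kcal/mol higher, in electronic energy in the gas phase.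

What, then, are the barriers themselves? For this endo saddle point, one set of structures, the saddle point and the minima on both sides as optimised at B3LYP-D3(BJ)/def2-SVP, gives a barrier in electronic energy above the separated molecules in the gas phase of 18.8 kcal/mol at B3LYP-D3(BJ)/def2-SVP, 17.9 kcal/mol at B3LYP-D3(BJ)/6-31G(d) and 23.7 kcal/mol at M06-2X/6-311+G(d,p).

Where does the product lie against the two starting molecules? The calculation has a reaction energy of -27.7 kcal/mol in electronic energy between the separate, relaxed molecules of the two sides at B3LYP-D3(BJ)/def2-SVP in the gas phase. Next comes a reaction energy of -27.6 kcal/mol in electronic energy between the separate, relaxed molecules of the two sides at B3LYP-D3(BJ)/6-31G(d)//B3LYP-D3(BJ)/def2-SVP in the gas phase. The third value is a reaction energy of -29.9 kcal/mol in electronic energy between the separate, relaxed molecules of the two sides at M06-2X/6-311+G(d,p)//B3LYP-D3(BJ)/def2-SVP in the gas phase.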